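We start at the reactant end of the path, with both partners on the board and every bond as drawn: `[CH:7]#[N+:8][CH2-:2].Fc1c(F)c(F)c(C[C:1]#[CH:6])c(F)c1F>>Fc1c(F)c(F)c(C[C:1]2=[CH:6][CH:7]=[N:8][CH2:2]2)c(F)c1F`. As drawn, from left to right, this step is a 1,3-dipolar cycloaddition of a nitrile ylide to an alkyne.

Take the left partner, `[CH:7]#[N+:8][CH2-:2]`, atom by atom. The chain runs from C7 through N8 to C2. C7 carries one hydrogen, N8 carries the formal positive charge, and C2 is a methylene end with the formal negative charge. The right partner, `[CH:6]#[C:1]Cc1c(F)c(F)c(F)c(F)c1F`, is a terminal alkyne. C6 carries the one alkyne hydrogen, and C1 carries a methylene group that links it to a benzene ring with five fluorine atoms.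

Now we read across to `Fc1c(F)c(F)c(C[C:1]2=[CH:6][CH:7]=[N:8][CH2:2]2)c(F)c1F`. The new ring in that product has five atoms, one of them nitrogen, and the fluorinated benzene ring stands unchanged on its methylene link. Comparing the two sides, we mark the bonds that form: C7-C6 joins the hydrogen-bearing end of the chain to the terminal alkyne carbon, and C2-C1 joins the methylene end to the inner alkyne carbon. C6-C1, like C7-N8, is drawn as a triple bond on the left and a double bond on the right. Those are the atoms we follow along the path.

To read the energies along the way, unless the sentence names something else, read every energy as electronic energy at B3LYP-D3(BJ)/def2-SVP in the gas phase and every barrier as measured from the complex of the two partners. For the bonds, the bond orders are of Wiberg's kind, in the IAO basis and the charges are IAO charges.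

We put our eyes on the pairs C7, C6 and C2, C1: once 1% of the stretch of the path in which the bonds change lies behind, the electronic energy at B3LYP-D3(BJ)/def2-SVP in the gas phase has come to 6.9 kcal/mol above the complex of the two partners; C7-C6 measures 2.71 Å (bond order 0.07), C2-C1 measures 2.75 Å (0.06).

Where does the transition state lie? 25% of the stretch of the path in which the bonds change lies before the transition state. At the transition state the two forming bonds stand, on average, at 20% of their change in bond order; under 40% counts as early and over 60% as late, so it is early; the per cent of the stretch measures something else, the place on the way.

How high does it stand? The calculation finds a barrier that comes to 10.6 kcal/mol in electronic energy above the complex of the two partners at B3LYP-D3(BJ)/def2-SVP in the gas phase. Beside it stands a barrier that comes to 12.1 kcal/mol in electronic energy above the complex of the two partners at ωB97M-V/def2-TZVP//B3LYP-D3(BJ)/def2-SVP in the gas phase.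

Do C7-C6 and C2-C1 change together or one after the other? Along the path C2-C1 and C7-C6 change together. The path runs in one stage.

Our eyes go back to C7-C6 and C2-C1: once 76% of the stretch of the path in which the bonds change lies behind, the electronic energy at B3LYP-D3(BJ)/def2-SVP in the gas phase has come to 38.5 kcal/mol below the complex of the two partners; C7-C6 measures 1.84 Å (bond order 0.87), C2-C1 measures 1.90 Å (0.83).

The point at 76% of that stretch is not the path's end: its energy stands 51.4 kcal/mol above the minimum at the product end of the path. The calculation gives a reaction energy of -89.9 kcal/mol in electronic energy between the minima at the two ends of the path at B3LYP-D3(BJ)/def2-SVP in the gas phase.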